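The methoxyphenyl ring and the phenylpropyl chain of the ketone come through this step unchanged, and the sulfonyl group stays on its nitrogen, with the aromatic ring still on the metal. Here is the whole step, a methoxyphenyl phenylpropyl ketone and a ruthenium hydride going to a secondary alcohol and a ruthenium amide: `COc1ccc([C:3](CCCc2ccccc2)=[O:6])cc1.[RuH:5]<-1<-2<-3<-4<-5<-6([N](CC[NH2:4]6)S(=O)(=O)C)<-[cH]6[cH]5[cH]4[cH]3[cH]2[cH]16>>COc1ccc([C@@H:3](CCCc2ccccc2)[OH:6])cc1.[Ru:5]1<-2<-3<-4<-5<-6(<-[cH]7[cH]2[cH]6[cH]5[cH]4[cH]37)[NH:4]CC[N]1S(C)(=O)=O`. An arrow shows a ligand atom that lends electrons to the metal, and arrows from neighbouring carbons stand together for one side-on hold. In the starting complex Ru5 bears benzene and a mesylated ethylenediamine. Geometries and energies are those of a neural network potential named OrbMol v2. Now read the moving atoms. H5 sits on Ru5 and H4 sits on N4, while C3 and O6 make up the carbonyl group of the ketone, with the methoxyphenyl ring on C3. In kind, the step is a transfer of two hydrogens, one from ruthenium and one from nitrogen, to a carbonyl group. In the drawing C3-H5 and O6-H4 form, and Ru5-H5 and N4-H4 break. The drawing leaves some things open. Do the ketone and the metal complex sit apart at either end, or together? The two molecules make up one complex at the start and at the end. Do the hydrogens move as a pair, or does one run ahead? How far along is each at the transition state?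

Start with the hydrogen leaving the metal. At the transition state Ru5-H5 reads 1.87 Å, and C3-H5 is 1.22 Å at the saddle. Then follow the hydrogen leaving nitrogen. N4-H4 comes to 1.20 Å at the transition state, and O6-H4 measures 1.30 Å at the saddle. Next come the angles at the travelling hydrogens. The angle Ru5-H5-C3 measures 153° at the saddle point, and at the transition state the angle N4-H4-O6 comes to 168°. Two bonds remain to read, the one between C3 and O6 and the one between Ru5 and N4. At the transition state O6-C3 reads 1.33 Å, and Ru5-N4 is 2.09 Å at the saddle. The hydride still bridges metal and carbon at the transition state, nearer to carbon, while the proton is on the move. The path runs through to the alcohol, and it is less sure that no ion pair, with the hydride alone moved, lies on the way behind a saddle point of its own. No bond lengths are given for the start and the end, as too few were checked.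

What does all this cost, and does the alcohol end up downhill of the ketone? OrbMol v2 was fitted to ωB97M-V/def2-TZVPD; a small network taught at this level on like steps corrected the electronic energies. Zero-point energy is left out of the electronic energies, while a hydrogen moves in this step. Gas-phase electronic energy is meant, measured from the starting form. The path climbs to a saddle point 22.8 kcal/mol above the start. Only one starting arrangement and conformer of the partners was followed. The end lies 10.3 kcal/mol above the start, which leaves 12.5 kcal/mol for the reverse step.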